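`C[C:9](=[S:5])[O:2][c:6]1ccc(-c2ccncc2)cc1`

C6-S5 and C6-O2 are the two bonds at stake in `C[C:9](=[S:5])[O:2][c:6]1ccc(-c2ccncc2)cc1>>C[C:9]([S:5][c:6]1ccc(-c2ccncc2)cc1)=[O:2]`: which has to be made, and which has to be broken?

The step drawn here, read from left to right, is a 1,3 shift of an aryl group from oxygen to sulfur in O-aryl thiono compounds.

C6-S5 is the bond to be made and C6-O2 the bond to be broken.

What stands at the reacting atoms in the reactant? C9 bears a methyl group, a double bond to S5 and a single bond to O2. O2 bridges C9 and C6. S5 has C9 as its one neighbour.

And C6, what is it? It is a carbon of a benzene ring. The ring carbon opposite it carries a pyridine ring, joined through the pyridine carbon opposite the nitrogen. No atom in the drawing bears a formal charge.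

Which bonds at C9 change as well? O2-C9 rises to a double bond, and C9-S5 drops to a single bond.

What is new in the product? S5 now bridges C9 and C6, C6 bears S5 in place of O2, and O2 has C9 as its one neighbour, as a carbonyl oxygen.

Gas phase, electronic energies, barriers from the reactant at its lowest located minimum; the geometries come from B3LYP-D3(BJ)/def2-SVP.

-0.4 kcal/mol: by so much this step's barrier moves from B3LYP/def2-SVP, 41.5 kcal/mol, to B3LYP-D3(BJ)/def2-SVP, 41.1 kcal/mol.

That move has a median of -0.2 kcal/mol in its class (253 steps computed alike) and runs from -0.5 kcal/mol to +0.3 kcal/mol in eight of ten: this step lies inside that span.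

At -0.2 kcal/mol the class's median move adds little, so the allowance matters most; on a next step computed alike the B3LYP/def2-SVP barrier and the class's median together estimate the barrier that B3LYP-D3(BJ)/def2-SVP would give, allowance 0.5 kcal/mol: among the steps counted the allowance covered eight of ten or more.

With nothing added this step's barriers at B3LYP/def2-SVP and at B3LYP-D3(BJ)/def2-SVP lie 0.4 kcal/mol apart; after the median is added the sum, 41.3 kcal/mol, stands 0.2 kcal/mol away, within the allowance.

This step is one of the 253 steps counted.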